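Bonds to make and to change, read off the labels in `C[C:3](Cl)=[C:1]=O.COC(C)=[C:8]=[O:4]>>CO/C(C)=[C:8]1\[C@:3](C)(Cl)[C:1](=O)[O:4]1`: C3-C8 forms, C1-O4 forms, C3-C1 drops to a single bond and C8-O4 drops to a single bond. As drawn, from left to right, this step is a [2+2] cycloaddition of two ketenes to a 4-alkylidene beta-lactone (the diketene type).

Note to self: nothing leaves in this step. Every atom of both ketenes ends up in the product, which is why I count two new bonds and two double bonds turned into single ones, with no bond lost outright.

Go through the ketenes one at a time. In the chlorinated ketene, C3 carries a methyl group and a chlorine and is double-bonded to C1. C1 is the middle carbon of that ketene and has its own doubly bonded oxygen. In the methoxy ketene, C8 is the middle carbon. It is double-bonded to O4 on one side and, on the other, to a carbon that carries a methoxy group and a methyl group.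

Each ketene uses just one of its two double bonds. The chlorinated ketene gives up its carbon-carbon double bond, and the methoxy ketene gives up its carbon-oxygen double bond. The two double bonds left untouched are the one from C1 to its oxygen and the one from C8 to the carbon with the methoxy group.

Now walk round the product: C8 to C3, C3 to C1, C1 to O4, O4 back to C8. That makes a four-membered ring of three carbons and one oxygen. In it, C1 is the lactone carbonyl carbon and O4 is the ring oxygen, with single bonds to C1 and C8.

What sits at the reacting atoms, as drawn: none of the four carries a hydrogen. C3 bears the methyl group and the chlorine directly, and in the product it has four different neighbours and is drawn as a stereocentre. C8 bears no substituent of its own beyond the double bond, which now points out of the ring to the carbon with the methoxy and methyl groups. Those two groups stand one atom away from C8.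

At B3LYP-D3(BJ)/def2-SVP in the gas phase: electronic energies, counted from the complex of the two partners; a bond's progress is the share made of its change in Wiberg bond order between the path's two ends. 18.4 kcal/mol up to the saddle point, -38.3 kcal/mol from end to end of the path. At the saddle point C3-C8 measures 1.92 Å (bond order 0.44) and C1-O4 measures 2.40 Å (bond order 0.10). On the mean the two forming bonds have come 27% of their way at the saddle point; the 251 steps of its class computed alike show a median of 33%, eight of ten between 26% and 44%: this step lies at the lower edge of that span, within a point of its end. Of these steps the half with a reaction energy of -30.8 kcal/mol or under has its saddle points at a median of 28%, the other half at 39%: in this class the bonds have come less far at the saddle points of the more downhill steps; this step is of the more downhill half. Its class beside two others computed alike, in the order of their median reaction energies; each gives that median and the median of how far the bonds have come at the saddle points: a Curtius rearrangement, 165 steps: -47.7 kcal/mol, 35%; this step's class, 251 steps: -30.8 kcal/mol, 33%; an electrocyclic ring opening of a cyclobutenone to a vinylketene, 632 steps: -1.5 kcal/mol, 59%. Over the steps of this step's class the bond in C3-C8's place is the further along at the saddle point in 97 of every 100, the one in C1-O4's place in 0; in 3 the two are level or no call can be made; in this step C3-C8 is the further along. Eight of ten or more of the steps of this step's class keep within 11 points of its median; allow for as much on a next step of the class; less far the more downhill that next step is. At the more reliable ωB97M-V/def2-TZVP the median reaction energy for the Curtius rearrangement would be about -56 kcal/mol in place of -47.7 kcal/mol.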